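One partner is a three-atom chain as drawn: a carbon bearing one hydrogen, triply bonded to a positively charged nitrogen, which is bonded to a negatively charged nitrogen bearing one hydrogen. The other partner is an alkene with a methoxy group at one end and a methyl group at the other. The reaction is `[CH:2]#[N+:9][NH-:8].CO/[CH:5]=[CH:4]/C>>CO[C@H:5]1[NH:8][N:9]=[CH:2][C@@H:4]1C`. Two bonds form, C2-C4 and N8-C5, and the product is a five-membered ring.

In the calculation, at the reactant end of the path the two partners lie side by side in one complex.

Atom by atom, the IAO charge, at B3LYP-D3(BJ)/def2-SVP, in e at the reactant end of the path, then at the transition state, then at the product end: C2 -0.22, -0.18, -0.07; N9 0.17, 0.05, -0.17; N8 -0.39, -0.42, -0.28; C4 -0.23, -0.21, -0.14; C5 0.06, 0.10, 0.17.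

N9 is the middle atom of the three-atom chain, drawn with a positive formal charge in the reactant and with none in the ring. In the computed charges, among the labelled atoms N9 has become more negative by 0.12 e on the way to the transition state, more than any other.

The larger part of the shift in charge on the labelled atoms takes place after the transition state.

Bond by bond, the Wiberg order (IAO basis, at B3LYP-D3(BJ)/def2-SVP) at the reactant end of the path, the transition state, the product end: C2-C4 0.01, 0.32, 1.00; N8-C5 0.01, 0.15, 0.98; C2-N9 2.22, 2.00, 1.83; C4-C5 1.81, 1.54, 0.96; N9-N8 1.57, 1.49, 1.11.

C2-C4 joins the carbon end of the chain to the alkene carbon that carries the methyl group, and N8-C5 joins the nitrogen end to the alkene carbon that carries the methoxy group. By the computed orders, at the transition state C2-C4, which forms, has gone through 31% of its change in bond order, the most among the bonds that form or break, and N8-C5, which forms, through 15%, the least.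

The synchronicity at the transition state is 0.65: it is counted only over the bonds that form or break (C2-C4 and N8-C5), not over those that only change their order, and 1 would mean that all of them have gone through the same share of their change in bond order.

Reactant end of the path, transition state, product end: in that order, the sum of the Wiberg orders of the changing bonds that end at one atom: N9 (C2-N9 and N9-N8): 3.79, 3.49, 2.94, the transition state's neither the lowest nor the highest of the three by as much as 0.10.

For the closure of the ring through C2-C4 and N8-C5 the calculation finds a 10.4 kcal/mol barrier in electronic energy above the separated molecules at ωB97M-V/def2-TZVP//B3LYP-D3(BJ)/def2-SVP in the gas phase.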